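`N#CC[N:8]=[N+:9]=[N-:6].C/[CH:1]=[CH:2]/[N+](=O)[O-]`

Two bonds have to be made here, N8-C2 and N6-C1, and you can read both off the reaction as drawn: `N#CC[N:8]=[N+:9]=[N-:6].C/[CH:1]=[CH:2]/[N+](=O)[O-]>>C[C@H:1]1[N:6]=[N:9][N:8](CC#N)[C@@H:2]1[N+](=O)[O-]`. The step drawn here, read from left to right, is a 1,3-dipolar cycloaddition of an azide to an alkene.

What are the molecules? On the left you have an azide, a chain of three nitrogens, N8, N9 and N6, with a formal plus charge on N9 and a formal minus charge on N6. N8 carries a methylene group, and that methylene carries a cyano group. The partner is an alkene with three carbons: C1 bears a methyl group, C2 bears a nitro group, and each of the two also bears one hydrogen. The methyl and nitro groups stand trans across the double bond.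

And on the right? You have one molecule, a ring of five atoms running C1, N6, N9, N8, C2. Which bonds are gone? The drawing breaks no bond outright, but two double bonds are lost: C2-C1 drops to a single bond, and N8-N9 drops to a single bond. The ring's one double bond is N9-N6, and it carries no formal charge. C1 and C2 are stereocentres in the product.

Each reaction energy is taken between the separate, relaxed molecules of the two sides; the geometries come from B3LYP-D3(BJ)/def2-SVP and stay the same at both levels; all energies are electronic energies in the gas phase. At M06-2X/def2-TZVP this step's reaction energy is -29.7 kcal/mol; at ωB97M-V/def2-TZVP it is -33.3 kcal/mol; that is a shift of -3.6 kcal/mol. In this class, with 636 steps counted, the shift has a median of -3.4 kcal/mol, eight of ten from -4.0 kcal/mol to -2.8 kcal/mol; this step, one of those counted, lies inside that span. As to a further step of the class, take 3.4 kcal/mol off the value at M06-2X/def2-TZVP, and the result estimates that step's reaction energy at ωB97M-V/def2-TZVP, with a margin of 0.6 kcal/mol, that span's farthest reach from its median; what the margin covers is the shift's spread among the counted steps, not the error of either level. Worked on this step, -29.7 kcal/mol less 3.4 kcal/mol makes -33.1 kcal/mol; the calculation at ωB97M-V/def2-TZVP has -33.3 kcal/mol, a gap of 0.2 kcal/mol, inside the margin.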